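Start with what the drawing commits to, and nothing beyond it: `Brc1ccc([C@@H:6]2[CH2:3][CH:5]=[N:4]2)cc1>>Brc1ccc(/[CH:6]=[N:4]\[CH:5]=[CH2:3])cc1`. The left side holds a ring of four atoms. C6 is bonded to C3 and N4, and it carries one hydrogen and a benzene ring bearing a bromine atom. C3 is a methylene group. C5 carries one hydrogen and is double-bonded to N4. The aryl group therefore sits directly on a reacting atom, at one end of the bond that has to go.

The step drawn here, read from left to right, is a four-electron ring opening of a 1-azetine.

What has to change? C3-C6 breaks. C3-C5 rises to a double bond, N4-C6 rises to a double bond, and C5-N4 drops to a single bond. The product is an open chain running C3, C5, N4, C6, with the aryl group still on C6. The drawing leaves several things open. How far apart are C3 and C6 at the saddle point? How far has each bond changed there? Which end of the breaking bond carries which charge? How high is the climb?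

Begin with the distance. The starting ring has a C3-C6 distance of 1.57 Å at the reactant end of the path. The optimised saddle point has a C3-C6 distance of 2.16 Å at the transition state.

Distance alone says nothing about the other bonds, and for those a measure has to be fixed: bond orders are Wiberg bond orders in the IAO basis and charges are IAO charges, at B3LYP-D3(BJ)/def2-SVP. C3-C6 stands at 47% of its change in bond order at the transition state. Across the other three bonds, the same structure shows C3-C5 with a bond order of 1.32, N4-C6 with a bond order of 1.30 and C5-N4 with a bond order of 1.61.

Where does this point lie between reactant and product? This is a central transition state. Does anything interrupt the path on the way there? The path runs in one stage.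

Now the charges at the two ends of the breaking bond. The calculation places a charge of -0.29 e on C3 at the reactant end of the path and a charge of -0.34 e on C3 at the transition state. The aryl-bearing end has a charge of 0.01 e on C6 at the reactant end of the path and a charge of 0.05 e on C6 at the transition state.

What remains is the cost, and its terms need stating: barriers are counted from the minimum at the reactant end of the path; unless something else is named they are given in free energy (harmonic, 1 atm), in the gas phase, at ωB97M-V/def2-TZVP//B3LYP-D3(BJ)/def2-SVP. The calculation gives a barrier of 37.7 kcal/mol in free energy (harmonic, 1 atm) above the minimum at the reactant end of the path at ωB97M-V/def2-TZVP//B3LYP-D3(BJ)/def2-SVP in the gas phase. And where does the step end? It ends with a reaction energy of -3.1 kcal/mol in free energy (harmonic, 1 atm) between the minima at the two ends of the path at ωB97M-V/def2-TZVP//B3LYP-D3(BJ)/def2-SVP in the gas phase.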